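`CC(C)C[C:7]1=[CH:6][CH2:4][CH2:5]1>>CC(C)C[C:7]([CH:6]=[CH2:4])=[CH2:5]`

`N#Cc1cccc([C:7]2=[CH:6][CH2:4][CH2:5]2)c1>>N#Cc1cccc([C:7]([CH:6]=[CH2:4])=[CH2:5])c1`

Read from left to right, both reactions drawn here are of one class: each is an electrocyclic ring opening of a cyclobutene.

Same in both: the reactant is a cyclobutene, a four-membered carbon ring with one double bond, and the ring carries one substituent. Going round the ring, C7 is double-bonded to C6, C6 is joined to the methylene C4, C4 to the methylene C5, and C5 back to C7. One bond breaks, C4-C5, the ring single bond opposite the double bond, and no bond forms between atoms that were apart. Along the chain that is left, C4-C6 rises to a double bond, C5-C7 rises to a double bond, and C6-C7 drops to a single bond.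

Now the one difference, the group on C7. In the isobutyl member, C7 bears a methylene attached to a carbon with two methyl groups. In the 3-cyanophenyl member, C7 bears a benzene ring directly, through a ring carbon, with a cyano group meta to that link. C7 is neither end of the breaking bond; it sits next to C5, which is one end. Each product is an open-chain diene with methylene ends C4 and C5, and the group sits on C7, an inner carbon of the diene.

One set of geometries, from B3LYP-D3(BJ)/def2-SVP, serves both levels; a gap is called only where it is larger than 1.0 kcal/mol; the zero of both barriers is the reactant at its lowest located minimum; electronic energy and the gas phase apply to every barrier here.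

At B3LYP-D3(BJ)/def2-SVP one finds a barrier of 36.6 kcal/mol for the isobutyl member and of 35.4 kcal/mol for the 3-cyanophenyl member: the two lie 1.2 kcal/mol apart, and the 3-cyanophenyl member has the lower barrier.

At ωB97M-V/def2-TZVP, the isobutyl member has a barrier of 38.3 kcal/mol and the 3-cyanophenyl member one of 37.1 kcal/mol: the 3-cyanophenyl member has the lower barrier, by 1.2 kcal/mol.

The change from B3LYP-D3(BJ)/def2-SVP to ωB97M-V/def2-TZVP moves the isobutyl member's barrier by +1.7 kcal/mol and the 3-cyanophenyl member's by +1.7 kcal/mol; the gap, the 3-cyanophenyl member's barrier less the isobutyl member's, stays at -1.2 kcal/mol: unchanged to the tenth.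

Taking the counted pairs of the class together, 177 pairs of 120 reactions, the sizes of the moves have these medians: 2.3 kcal/mol for a barrier, 0.3 kcal/mol for a gap; for eight of ten gaps the move is 1.1 kcal/mol or less; 110 of the pairs have a gap that is called at B3LYP-D3(BJ)/def2-SVP: at ωB97M-V/def2-TZVP the order is kept in 99 of these, turned round in none and too close to call in 11; the count takes in this pair too.

Where a further pair of the class comes in, the gap at ωB97M-V/def2-TZVP is estimated as the gap at B3LYP-D3(BJ)/def2-SVP, plus or minus 1.1 kcal/mol in eight cases of ten; the barriers themselves move at least twice as far: 2.3 kcal/mol in the median against 0.3 kcal/mol; how true either level is lies outside these numbers.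

Here the gap moves by 0.0 kcal/mol, which is within the allowance of 1.1 kcal/mol; and the order stands: the lower barrier is the 3-cyanophenyl member's at B3LYP-D3(BJ)/def2-SVP and at ωB97M-V/def2-TZVP.

How often such an estimate holds was counted on some computed cases of the class; for further cases it may hold less often.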